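Two reactions stand side by side, the first reaction as `C/[CH:5]=[CH:3]\C.N#[C:10][O:12]O>>C[CH:5]([O:12]O)[CH:3](C)[C:10]#N` and the second reaction as `C[C-:8]=[N+:2]=[C:9](C)N.O[CH3:13]>>C/[C:8](=[N:2]/[CH:9](C)N)[CH2:13]O`. Each drawing carries labels on the atoms that take part in the change, and each label belongs to its own reaction alone.

The first reaction starts from the alkene `C/[CH:5]=[CH:3]\C` and the peroxide `N#[C:10][O:12]O`. The alkene has a carbon-carbon double bond between C3 and C5, and each of these carbons bears one methyl group and one hydrogen. The peroxide is a short chain: a cyano group, with C10 as its carbon, stands on O12, and O12 is joined to a hydroxyl group.

Four bonds change in this drawing. C3-C10 forms, and the cyano group ends on C3. C5-O12 forms, and the oxygen chain ends on C5. O12-C10 breaks, which parts the cyano group from its oxygen. C3-C5 drops to a single bond. The reacting atoms C3, C5, O12 and C10 form a ring of four atoms at the transition state.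

At the end the alkene is gone, and two neighbouring carbons carry a cyano group and a hydroperoxy group, each beside its methyl group and its hydrogen. The cyano group now hangs on carbon where at the start it hung on oxygen. The triple bond of the cyano group is still there, and so is the oxygen-oxygen bond. Every bond to hydrogen in the drawing stays in place: those of the methyl groups, those on the alkene carbons and the one in the hydroxyl group.

Each barrier is counted from the separated molecules; all stand at ωB97M-V/def2-TZVP on geometries from B3LYP-D3(BJ)/def2-SVP in the gas phase. A frequency calculation at B3LYP-D3(BJ)/def2-SVP gives the zero-point and thermal terms; the temperature is 298.15 K. The first reaction's barrier in kcal/mol: electronic energy 36.6; with zero-point energy 37.8; enthalpy 36.8; free energy (harmonic, 1 atm) 50.1; free energy (low modes after Grimme, 1 M) 48.5.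

The second reaction starts from the nitrogen compound `C[C-:8]=[N+:2]=[C:9](C)N` and methanol `O[CH3:13]`. The nitrogen compound is a chain that runs from C8 through N2 to C9, with a double bond on each side of the nitrogen. C8 bears a methyl group and a formal negative charge, N2 bears a formal positive charge, and C9 bears a methyl group and an amino group. In methanol, C13 carries the hydroxyl group, and H13 is one of its hydrogens.

Four bonds change in this drawing as well. C13-C8 forms, and the methanol carbon ends on the chain. C9-H13 forms, and C9 takes up a hydrogen. C13-H13 breaks, which parts that hydrogen from the methanol carbon. C9-N2 drops to a single bond.

The formal charges are gone in the drawing of the product. N2 there has one double bond, to the carbon that bears a methyl group and the new hydroxymethyl group, and C9 bears a methyl group, an amino group and the former H13.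

From electronic energy to free energy, the second reaction's barrier in kcal/mol reads 40.0 (electronic energy), 39.5 (zero-point energy added), 38.5 (enthalpy), 51.1 (free energy, harmonic, 1 atm), 49.6 (free energy, low modes after Grimme, 1 M).

Moving the standard state from 1 atm to 1 M lowers both free-energy barriers by 1.9 kcal/mol at 298.15 K (RT ln 24.46): in each reaction two molecules become one saddle point. Apart from the standard state, the last step moves the first reaction's barrier by about +0.3 and the second's by about +0.3 kcal/mol: the low modes' treatment after Grimme.

Each drawing has two bonds that form, one that breaks and one that drops to a single bond. Each makes a new carbon-carbon bond, to a cyano carbon in the first reaction and to the methanol carbon in the second reaction.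

The pairs of atoms that come apart are of different kinds. The first reaction parts a carbon from an oxygen and places them on the two carbons of a double bond. The second reaction parts a carbon from a hydrogen and places them on the two end carbons of a chain. The formal charges differ as well: the first reaction's drawing has none, and the second reaction's drawing starts with a negative carbon beside a positive nitrogen.

Place the two drawings next to each other and one or more of the bonds that form or break in the second reaction end at a hydrogen atom, in the first reaction none does; both start from two molecules and end as one; the two are paired because their electronic barriers lie within 5.0 kcal/mol, their heavy atoms within three, they share no molecule and are not of one class. The second reaction's barrier is the higher in both: by 3.4 kcal/mol in electronic energy and by 1.1 kcal/mol in free energy (low modes after Grimme, 1 M), a gap narrower by 2.3 kcal/mol. Step by step, the first reaction's barrier less the second's changes by +1.7 with zero-point energy, by 0.0 on the way to enthalpy, by +0.7 on the way to free energy and by -0.1 kcal/mol in the last step; a plus raises the first reaction's barrier against the second's. Of the four steps zero-point energy moves the gap most; that step leads in 57 of every 100 pairs of this kind (a hydrogen at the changing bonds in one reaction alone; both from two molecules to one) chosen as this one is, computed alike, in which one step leads at all. Adding zero-point energy moves the second reaction's barrier by -0.5 and the first reaction's by +1.2 kcal/mol: the second reaction's step is the lower.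

In the drawing of the second reaction, C13-H13 sits on the methanol carbon that also carries the hydroxyl group. Before anything changes the first reaction has nine bonds to hydrogen as drawn, the second twelve. Above 2,500 cm-1 the first reaction has nine modes in the two separate molecules and nine at the saddle point, the second twelve and eleven; in both the first count equals the number of bonds to hydrogen atoms; C13-H13, the one bond to hydrogen that breaks in the second reaction, stands beside one such mode that is missing at its saddle point; the first reaction has no bond to hydrogen that breaks and keeps every such mode. Of the two zero-point steps the modes above 2,500 cm-1 give +0.2 in the first reaction and -4.4 kcal/mol in the second, the lower in the second reaction; all other modes together give +1.0 in the first and +3.9 kcal/mol in the second. In the second reaction all other modes together give back about what the modes above 2,500 cm-1 take. The zero-point step is the lower where a hydrogen is among the atoms whose bonds form or break, as in 67 of 100 pairs of this kind; here every pair of the kind is counted, whichever step leads, and only the two zero-point steps are compared.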